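The reactant `O=C1CC[N+:6](=[CH2:3])[N-:4]1` contains a five-membered ring. N4 carries the negative formal charge and is bonded to the ring carbonyl carbon and to N6. N6 carries the positive formal charge and holds C3, a methylene carbon outside the ring, through a double bond. Two ring methylene groups link N6 to the carbonyl carbon. C3 bears two hydrogens and no other group. The second reactant, `C[C:5](C=O)=[CH2:9]`, has the double bond C5-C9: C5 bears a methyl group and the formyl group, while C9 is a methylene end with two hydrogens. The formyl carbon is bonded directly to C5, so the carbonyl group stands next to that end of the double bond. The step as drawn is `O=C1CC[N+:6](=[CH2:3])[N-:4]1.C[C:5](C=O)=[CH2:9]>>C[C@:5]1(C=O)[CH2:3][N:6]2CCC(=O)[N:4]2[CH2:9]1`. The step drawn here, read from left to right, is a 1,3-dipolar cycloaddition of an azomethine imine to an alkene.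

Two bonds form, C3-C5 and N4-C9. C3 meets the carbon that bears the methyl and formyl groups, and N4 meets the methylene end C9. C3-N6 drops to a single bond, and C5-C9 drops to a single bond. In the drawn product C3 stands between C5 and N6, C9 stands between C5 and N4, and C5 has four carbon neighbours: the methyl carbon, the formyl carbon, C3 and C9. Neither N4 nor N6 carries a formal charge there. The product `C[C@]1(C=O)CN2CCC(=O)N2C1` has two five-membered rings, and these share the bond between its two nitrogen atoms. The calculated transition state is exo, and in it the carbonyl of the formyl group is s-trans to the C5-C9 double bond.

The setting, unless another is named: electronic energy, B3LYP-D3(BJ)/def2-SVP, the gas phase, with a barrier measured from the complex of the two partners. By bond order is meant the Wiberg bond order in the IAO basis.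

The pairs to look at are C3 with C5 and N4 with C9. Once 2% of the stretch of the path in which the bonds change lies behind, the electronic energy at B3LYP-D3(BJ)/def2-SVP in the gas phase has come to 3.9 kcal/mol above the complex of the two partners; C3-C5 measures 2.94 Å (bond order 0.04), N4-C9 measures 2.55 Å (0.08). Where does the transition state lie? The transition state comes at 52% of the stretch of the path in which the bonds change. How high is the barrier? The calculation gives a barrier that comes to 13.8 kcal/mol in electronic energy above the complex of the two partners at B3LYP-D3(BJ)/def2-SVP in the gas phase, beside a barrier that comes to 16.3 kcal/mol in electronic energy above the complex of the two partners at ωB97M-V/def2-TZVP//B3LYP-D3(BJ)/def2-SVP in the gas phase. Is the transition state early or late? Early or late is judged here by the bond orders: on average the two forming bonds have come 39% of their way at the transition state (early under 40%, late over 60%), which makes it early; the place on the way, in per cent of the stretch, is a second measure. The path has a single stage.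

The atoms to inspect again are C3, C5, N4 and C9. Once 51% of the stretch of the path in which the bonds change lies behind, the electronic energy at B3LYP-D3(BJ)/def2-SVP in the gas phase has come to 13.8 kcal/mol above the complex of the two partners; C3-C5 measures 2.29 Å (bond order 0.31), N4-C9 measures 2.03 Å (0.43). The path goes on beyond the point at 51% of that stretch: the energy there is still 40.4 kcal/mol above the minimum at the product end of the path. The calculation gives a -26.6 kcal/mol reaction energy in electronic energy between the minima at the two ends of the path at B3LYP-D3(BJ)/def2-SVP in the gas phase.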